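`C/[CH:9]=[CH:8]/[CH:5]=[CH:7]/C#N.CN(C)C(=O)[C:2]#[CH:6]`

The ring in which the bonds change holds six atoms at the saddle point: C9, C8, C5 and C7 belong to `C/C=C/C=C/C#N`, and C2 and C6 belong to `C#CC(=O)N(C)C`. The reaction as drawn is `C/[CH:9]=[CH:8]/[CH:5]=[CH:7]/C#N.CN(C)C(=O)[C:2]#[CH:6]>>CN(C)C(=O)[C:2]1=[CH:6][C@@H:9](C)[CH:8]=[CH:5][C@H:7]1C#N`.

Reading the drawing, C9 carries the methyl group and C7 the cyano group, while C2 carries the dimethylamide group and C6 a hydrogen. Two bonds have to form: C9-C6 forms, and C7-C2 forms. Those two new bonds close a six-membered ring. C8-C5 rises to a double bond. C9-C8 drops to a single bond, and so does C5-C7. C6-C2 is drawn as a triple bond on the left and as the ring double bond on the right. As drawn, from left to right, this step is a Diels-Alder reaction with an alkyne as the dienophile. Turning an acyl group about its bond to the alkyne carbon can give more than one saddle point, and only one of them is given here, so its barrier is not shown to be the lowest; a check of eight reactions of amide, aldehyde, trifluoromethyl ketone and diester alkynes (b3lyp-d3bj with def2-svp, up to five starts each) found two to four, the two lowest about the same in height on six, close on two.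

The saddle point and the minima on both sides were optimised at B3LYP-D3(BJ)/def2-SVP in gas phase. Every other level here is a single point on those geometries. If I quote a barrier for this step, how much of the figure hangs on the level I pick? And what does each level do to the height of this one saddle point? From here on, energies are given in electronic energy at B3LYP-D3(BJ)/def2-SVP in the gas phase and a barrier is counted from the separated molecules, unless something else is named.

Start with the level whose name only drops the suffix of the geometry's own. With B3LYP-D3(BJ)/def2-SVP as the reference, B3LYP/def2-SVP//B3LYP-D3(BJ)/def2-SVP gives a barrier, counted from the separated molecules, that is 12.0 kcal/mol higher, in electronic energy in the gas phase. Next take a level that differs in both parts of its name. With B3LYP-D3(BJ)/def2-SVP as the reference, M06-2X/6-31G(d)//B3LYP-D3(BJ)/def2-SVP gives a barrier, counted from the separated molecules, that is 3.0 kcal/mol higher, in electronic energy in the gas phase. Then comes a level that has another functional name and returns to the basis set of the reference. With B3LYP-D3(BJ)/def2-SVP as the reference, ωB97X-D/def2-SVP//B3LYP-D3(BJ)/def2-SVP gives a barrier, counted from the separated molecules, that is 4.5 kcal/mol higher, in electronic energy in the gas phase. Keep that functional name and change the basis set. With B3LYP-D3(BJ)/def2-SVP as the reference, ωB97X-D/def2-TZVP//B3LYP-D3(BJ)/def2-SVP gives a barrier, counted from the separated molecules, that is 7.6 kcal/mol higher, in electronic energy in the gas phase. The last level keeps that basis set and carries one more functional name. With B3LYP-D3(BJ)/def2-SVP as the reference, ωB97M-V/def2-TZVP//B3LYP-D3(BJ)/def2-SVP gives a barrier, counted from the separated molecules, that is 6.2 kcal/mol higher, in electronic energy in the gas phase.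

So what are the barriers themselves, taken in that order? The reference level stands at a barrier of 11.7 kcal/mol above the separated molecules, in electronic energy at B3LYP-D3(BJ)/def2-SVP in the gas phase. The first single point comes to a barrier of 23.7 kcal/mol above the separated molecules, in electronic energy at B3LYP/def2-SVP//B3LYP-D3(BJ)/def2-SVP in the gas phase. The next in line has a barrier of 14.7 kcal/mol above the separated molecules, in electronic energy at M06-2X/6-31G(d)//B3LYP-D3(BJ)/def2-SVP in the gas phase. Third on the list of single points stands a barrier of 16.2 kcal/mol above the separated molecules, in electronic energy at ωB97X-D/def2-SVP//B3LYP-D3(BJ)/def2-SVP in the gas phase. Its partner with the other basis set has a barrier of 19.3 kcal/mol above the separated molecules, in electronic energy at ωB97X-D/def2-TZVP//B3LYP-D3(BJ)/def2-SVP in the gas phase. The final level comes to a barrier of 17.9 kcal/mol above the separated molecules, in electronic energy at ωB97M-V/def2-TZVP//B3LYP-D3(BJ)/def2-SVP in the gas phase.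

What about the two ends of the reaction, the starting molecules against the ring product? The reference level has a -58.4 kcal/mol reaction energy between the separate, relaxed molecules of the two sides, in electronic energy at B3LYP-D3(BJ)/def2-SVP in the gas phase. The first single point has a -48.0 kcal/mol reaction energy between the separate, relaxed molecules of the two sides, in electronic energy at B3LYP/def2-SVP//B3LYP-D3(BJ)/def2-SVP in the gas phase. Next on the list stands a -61.6 kcal/mol reaction energy between the separate, relaxed molecules of the two sides, in electronic energy at M06-2X/6-31G(d)//B3LYP-D3(BJ)/def2-SVP in the gas phase. The third single point gives a -65.6 kcal/mol reaction energy between the separate, relaxed molecules of the two sides, in electronic energy at ωB97X-D/def2-SVP//B3LYP-D3(BJ)/def2-SVP in the gas phase. Its partner with the other basis set gives a -58.4 kcal/mol reaction energy between the separate, relaxed molecules of the two sides, in electronic energy at ωB97X-D/def2-TZVP//B3LYP-D3(BJ)/def2-SVP in the gas phase. The final level gives a -59.4 kcal/mol reaction energy between the separate, relaxed molecules of the two sides, in electronic energy at ωB97M-V/def2-TZVP//B3LYP-D3(BJ)/def2-SVP in the gas phase.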